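The ring in which the bonds change stands at the saddle point of the reaction `CCC(=O)/[CH:4]=[CH:8]/[O:7][CH2:9]/[CH:3]=[CH:1]\C>>CCC(=O)[C@@H:4]([C@H:1](C)[CH:3]=[CH2:9])[CH:8]=[O:7]`: six reacting atoms, C4, C8, O7, C9, C3 and C1, in a boat, with the ketone's carbonyl group s-trans to the reacting C4-C8 double bond.

What does the reactant hold? Its drawing opens with an ethyl ketone whose carbonyl carbon carries C4. C4 is doubly bonded to C8, and C8 carries the ether oxygen O7. On its other side O7 holds the methylene carbon C9, which is bonded to C3, and C3 is doubly bonded to C1, the carbon with the methyl group. So the chain C4, C8, O7, C9, C3, C1 is an allyl vinyl ether: two carbon-carbon double bonds with an oxygen and a methylene carbon between them. As drawn, the ketone and O7 stand trans across C4-C8, and the methyl group and C9 stand cis across C3-C1.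

Which bonds must change? The chain ends C4 and C1 are unbonded in the reactant and bonded in the product. C4-C1 forms. O7-C9 breaks. C8-O7 rises to a double bond and C9-C3 rises to a double bond. C4-C8 drops to a single bond and C3-C1 drops to a single bond. So one bond forms, one breaks, and the double bonds shift one position along the chain.

What comes out? The product `[CH2:9]=[CH:3][C@@H:1](C)[C@@H:4]([CH:8]=[O:7])C(=O)CC` has C8 and O7 as an aldehyde group on C4, and the ketone stays on C4. C4 thus stands between two carbonyl groups. C1 is bonded to C4 and carries the methyl group and the vinyl group made up of C3 and C9. C4 and C1 are stereocentres, and the drawing fixes the configuration of each.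

How high is the saddle point between these two structures?

Energies are electronic, at B3LYP-D3(BJ)/def2-SVP; the barrier is counted from the minimum at the reactant end of the path; each number in a solvent rests on single points at the gas-phase geometries and is set against the gas phase; 0.5 kcal/mol or less counts as about the same. The calculation gives the step a barrier of 30.1 kcal/mol in the gas phase.

With the conductor-like model, acetonitrile lowers the barrier by 1.0 kcal/mol; toluene lowers it by 0.5 kcal/mol: the second counts as about the same as in the gas phase. With SMD, acetonitrile lowers the barrier by 0.2 kcal/mol; toluene raises it by 0.2 kcal/mol: both count as about the same as in the gas phase. The two continuum models part most for acetonitrile: SMD gives a barrier 0.8 kcal/mol higher than the conductor-like model.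

The charges are IAO charges. The labelled atoms are, as drawn, the six chain atoms C4, C8, O7, C9, C3 and C1, at which C4-C1 forms, O7-C9 breaks, C8-O7 and C9-C3 rise to double bonds, and C4-C8 and C3-C1 drop to single bonds. At the transition state the labelled atoms bear 0.14 e more charge, signs aside, than at the reactant end of the path. Take 100 steps computed alike whose labelled atoms bear over 0.10 e more charge, signs aside, at the transition state: acetonitrile in the conductor-like model lowers the barrier in 64 of them, leaves it about the same in 20 and raises it in 16; this step is among the 64 with the lower barrier; in SMD acetonitrile leaves this step's barrier about the same.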